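Question: from the drawn structures alone, how high is the barrier of this ring closure, how long are the two forming bonds at the saddle point, and where on the path does the saddle point lie?

The forecaster could see the two molecules, the product, the list of bonds that change, and the exo, s-cis arrangement in which the reacting atoms form a ring of six atoms. It could see no energy, no distance and no bond order. To fix the names, partner A is `[CH2:8]=[CH:1][C:5](=[CH2:9])C`, which bears C1, C5, C8 and C9, and partner B is `[CH2:7]=[CH:3]C(=O)OC`, which bears C3 and C7. The whole step reads `C[C:5]([CH:1]=[CH2:8])=[CH2:9].COC(=O)[CH:3]=[CH2:7]>>COC(=O)[C@H:3]1[CH2:9][C:5](C)=[CH:1][CH2:8][CH2:7]1`. As drawn, C8-C7 forms and C9-C3 forms. C8-C1 drops to a single bond, C5-C9 drops to a single bond, C7-C3 drops to a single bond, and C1-C5 rises to a double bond. The methyl group stands on C5, next to C9, and the ester group stands on C3. The product is a six-membered carbon ring that keeps one double bond.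

The forecaster reasoned that the ester group draws electron density out of the alkene and that the methyl group feeds the diene. It thought that the pull of the ester group would leave the unsubstituted carbon C7 as the end that takes up electrons readily. It argued that C3 would be shielded by the ester group and would respond less. From this it expected unequal lengths for the two new bonds at the saddle point, with C8-C7 the tighter contact and C9-C3 the wider one. For the barrier, the forecaster reasoned that joining two molecules into one would put an entropic cost on top of the electronic climb. It judged that this way of pairing the ends would be the less favourable of the two possible ones, so it expected the free-energy barrier to be raised accordingly. The forecaster pictured both forming bonds as still long and the carbons as not yet pyramidal, so it expected a saddle point on the reactant side of the path.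

Now the calculation, geometry first. The optimised saddle point has a single imaginary frequency of 460i cm-1, and along the path the bonds change in one stage. At that point the remote end of partner A and the unsubstituted carbon of partner B stand at a C8-C7 distance of 2.11 Å at the transition state. On this distance, the forecast of 2.19 Å for C8-C7 is 0.08 Å longer than the calculated value and counts as a hit. The other contact, between the carbon beside the methyl-bearing C5 and the ester-bearing carbon, shows a C9-C3 distance of 2.42 Å. The forecast of 2.42 Å for C9-C3 is exactly the calculated value and counts as a hit.

The next question is how far the bonding has come. For what follows, the charges are IAO charges and the bond orders are of Wiberg's kind, in the IAO basis, at B3LYP-D3(BJ)/def2-SVP. In these terms C8-C7 has covered 43% of the way to its product bond order at the transition state, and C9-C3 has covered 28% of the way to its product bond order. The overall measure is that on average the two forming bonds stand at 35% of their change in bond order. Concerning the place of the saddle point on the path, the blind forecast that the transition state would be early holds: this is an early transition state.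

The energies remain. Throughout, the level is ωB97X-D/def2-TZVP//B3LYP-D3(BJ)/def2-SVP in the gas phase and the energies are given in free energy (low modes after Grimme, 1 M), unless something else is named; a barrier is counted from the separated molecules. This step's numbers are for its exo transition state, which lies above the endo one. The electronic part can be split between the two molecules: the 18.8 kcal/mol of electronic energy to distort partner A, the 8.9 kcal/mol of electronic energy to distort partner B and the electronic interaction energy of -16.1 kcal/mol between them add up to the barrier of 11.6 kcal/mol in electronic energy above the separated molecules at B3LYP-D3(BJ)/def2-SVP in the gas phase. The choice of functional and basis set matters for the free energy, and one other functional gives a 30.2 kcal/mol barrier in free energy (low modes after Grimme, 1 M) above the separated molecules at M06-2X/def2-TZVP//B3LYP-D3(BJ)/def2-SVP in the gas phase. The product side lies at a reaction energy of -30.2 kcal/mol in free energy (low modes after Grimme, 1 M) between the separate, relaxed molecules of the two sides at ωB97X-D/def2-TZVP//B3LYP-D3(BJ)/def2-SVP in the gas phase. The answer to the opening question is a 31.8 kcal/mol barrier in free energy (low modes after Grimme, 1 M) above the separated molecules at ωB97X-D/def2-TZVP//B3LYP-D3(BJ)/def2-SVP in the gas phase. For this quantity, the blind forecast of 31.5 kcal/mol for the barrier in free energy (low modes after Grimme, 1 M) above the separated molecules at ωB97X-D/def2-TZVP//B3LYP-D3(BJ)/def2-SVP in the gas phase lies 0.3 kcal/mol under the calculated value and counts as a hit.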